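Look at `C[C:5]([CH3:10])=[CH:8][C-:1](C)[N+:9]#[C:7]c1ccccc1>>C[C:5](=[CH2:10])/[CH:8]=[C:1](C)\[N:9]=[CH:7]\c1ccccc1`: H10-C7 has to be made and H10-C10 has to be broken. As drawn, from left to right, this step is a [1,6] shift of hydrogen from a methyl group, cis to the dipole on the far carbon of the vinyl group, to the nitrile carbon of a C-vinyl nitrile ylide, giving a 2-azatriene. What does the reactant carry at these atoms? C10 is one of two methyl groups on C5, and C5 has a double bond to C8, which bears one hydrogen. C8 is bonded to C1, and C1 carries a methyl group and the formal negative charge. N9, bonded to C1, has the formal positive charge and a triple bond to C7, and you will find a phenyl group on C7 and no hydrogen there. What is new in the product? C10 is now a methylene end: C10-C5 rises to a double bond, C5-C8 drops to a single bond, and C8-C1 rises to a double bond. C7 now bears the former H10 beside its phenyl group and has a double bond to N9, and both formal charges are gone. On geometries from B3LYP-D3(BJ)/def2-SVP throughout: electronic energies in the gas phase, with barriers from the reactant at its lowest located minimum. This step's barrier is 10.4 kcal/mol at B3LYP-D3(BJ)/def2-SVP and 11.7 kcal/mol at B3LYP-D3(BJ)/def2-TZVP: it moves by +1.3 kcal/mol. In its class 166 steps are computed alike, median move +1.4 kcal/mol; eight of ten moves range from +1.1 kcal/mol to +1.7 kcal/mol: this step lies inside that span. What carries over to a next step computed alike is the barrier at B3LYP-D3(BJ)/def2-SVP plus the class's median, with an allowance of 0.3 kcal/mol, as an estimate of the barrier at B3LYP-D3(BJ)/def2-TZVP: it held in eight of ten or more of these steps. If nothing is added, this step's barrier at B3LYP-D3(BJ)/def2-SVP is 1.3 kcal/mol off the one at B3LYP-D3(BJ)/def2-TZVP; the sum with the median, 11.8 kcal/mol, is 0.1 kcal/mol off, within the allowance. This step belongs to the 166 steps counted.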